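At the reactant end of the path stands a single bridged molecule, and the reaction as drawn takes it apart into two: `N#C[C:5]1=[C:2](Cl)[C@H:4]2O[C@@H:8]1[CH:6]=[CH:3]2>>N#C[c:5]1[c:2](Cl)[cH:4]o[cH:8]1.[CH:3]#[CH:6]`. The bridgeheads C4 and C8 each carry one hydrogen and are joined three ways: through the oxygen atom, through C2 and C5, and through C3 and C6. C2 and C5 are linked by a double bond, with chlorine on C2 and the cyano group on C5. C3 and C6 are linked by a double bond as well, and each of them carries one hydrogen. The skeleton holds two five-membered rings, each with the oxygen atom in it, and one six-membered ring of carbon alone.

As drawn, from left to right, this step is a retro-Diels-Alder loss of an alkyne from a 7-oxanorbornadiene to a furan.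

Two bonds break as drawn, C4-C3 and C8-C6. With both broken, C3 and C6 leave as `C#C`, and the oxygen atom, C4, C2, C5 and C8 stay behind as the ring of `N#C[c:5]1[cH:8]o[cH:4][c:2]1Cl`. Chlorine and the cyano group stand on neighbouring ring carbons there, still on C2 and C5.

The drawing names the bonds; distances and energies come from the calculation. Unless something else is named, an energy here is an electronic energy at B3LYP-D3(BJ)/def2-SVP in the gas phase, and a barrier is counted from the minimum at the reactant end of the path. Here, by bond order is meant the Wiberg bond order in the IAO basis. The bonds to watch on the way are C4-C3 and C8-C6, which tie C3 and C6 to the bridgeheads. How far apart do C4 and C3 stand, and C8 and C6, partway up the climb? At 24% of the stretch of the path in which the bonds change the electronic energy at B3LYP-D3(BJ)/def2-SVP in the gas phase is 24.4 kcal/mol above the minimum at the reactant end of the path, with C4-C3 at 1.93 Å (bond order 0.73), C8-C6 at 1.82 Å (0.78).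

Where does the transition state lie? 54% of the stretch of the path in which the bonds change lies before the transition state. The two breaking bonds have made 61% of their change in bond order at the transition state, on average: by that measure (under 40% early, over 60% late) it is late; where it lies on the way, in per cent of the stretch, is another measure.

How high does it stand? For this climb the calculation gives a barrier of 39.3 kcal/mol at B3LYP-D3(BJ)/def2-SVP in the gas phase, in electronic energy, above the minimum at the reactant end of the path. Beside that stands a barrier of 43.6 kcal/mol at ωB97M-V/def2-TZVP//B3LYP-D3(BJ)/def2-SVP in the gas phase, in electronic energy, above the minimum at the reactant end of the path. The path runs in one stage.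

What separates C4 from C3, and C8 from C6, once the transition state lies behind? At 97% of the stretch of the path in which the bonds change the electronic energy at B3LYP-D3(BJ)/def2-SVP in the gas phase is 24.9 kcal/mol above the minimum at the reactant end of the path, with C4-C3 at 2.62 Å (bond order 0.05), C8-C6 at 2.58 Å (0.06). The point at 97% of that stretch is not the path's end: its energy stands 9.5 kcal/mol above the minimum at the product end of the path. The calculation finds a reaction energy of 15.4 kcal/mol at B3LYP-D3(BJ)/def2-SVP in the gas phase, in electronic energy, between the minima at the two ends of the path.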